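Start with the two partners as drawn. In `C[C:4](N)=[CH2:2]` the carbon C4 carries a methyl group and an amino group and is doubly bonded to the methylene end C2. In `O/[CH:9]=[CH:3]/[OH:5]` each of the two alkene carbons, C9 and C3, carries a hydroxyl group; the hydroxyl oxygen on C3 is O5, and its hydrogen is H5. The product `C[C:4](N)([CH3:2])[CH:9](O)[CH:3]=[O:5]` shows what has to happen. C4-C9 is the new bond between the two molecules. H5 moves across: O5-H5 breaks and C2-H5 forms, which turns the methylene end into a second methyl group. Along with this, C4-C2 drops to a single bond, C9-C3 drops to a single bond, and C3-O5 rises to a double bond, leaving an aldehyde next to the carbon that keeps its hydroxyl group. At the saddle point the reacting atoms form a ring of six atoms.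

The saddle point and the minima on both sides were optimised at B3LYP-D3(BJ)/def2-SVP in the gas phase; the remaining levels are single points on those structures. How high is the barrier of this step, and how much does the answer depend on the level that is asked? One convention comes before any energy: what follows is electronic energy at B3LYP-D3(BJ)/def2-SVP in the gas phase wherever nothing else is named, with each barrier counted from the separated molecules.

The shifts come before the barriers. For the dispersion term, at B3LYP-D3(BJ)/def2-SVP, in electronic energy, the D3(BJ) dispersion term lowers the barrier, counted from the separated molecules, by 7.2 kcal/mol. Next, in electronic energy in the gas phase, the change from B3LYP-D3(BJ)/def2-SVP to M06-2X/def2-TZVP//B3LYP-D3(BJ)/def2-SVP raises the barrier, counted from the separated molecules, by 9.2 kcal/mol. For the last of the levels, in electronic energy in the gas phase, the change from B3LYP-D3(BJ)/def2-SVP to ωB97M-V/def2-TZVP//B3LYP-D3(BJ)/def2-SVP raises the barrier, counted from the separated molecules, by 8.6 kcal/mol.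

Now the barriers themselves: keeping the structures of the saddle point and of the minima on both sides as B3LYP-D3(BJ)/def2-SVP gave them, the barrier in electronic energy above the separated molecules in the gas phase is 6.5 kcal/mol at B3LYP-D3(BJ)/def2-SVP, 13.7 kcal/mol at B3LYP/def2-SVP, 15.7 kcal/mol at M06-2X/def2-TZVP and 15.2 kcal/mol at ωB97M-V/def2-TZVP.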